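A: The forecaster saw the structures, the bonds that change, the level and the medium, and it saw no number of the calculation. The step in front of it is `CC(=O)OC[C@H:3](C(C)C)[C:9](=O)[N:8]=[N+:2]=[N-:7]>>CC(=O)OC[C@H:3](C(C)C)[N:8]=[C:9]=O.[N:2]#[N:7]`.

B: The step drawn here, read from left to right, is a Curtius rearrangement.

A: Read the drawing first. C9 is the carbonyl carbon, bonded to C3 and to N8, and N8 leads on to N2 and N7. C3 bears a hydrogen, an isopropyl group and a methylene carbon.

B: What stands between C3 and the ester group?

A: That one methylene carbon, and then the ester oxygen. No ring is drawn anywhere in the reactant.

B: Which bonds must change?

A: C3-N8 forms, C3-C9 breaks and N8-N2 breaks. C9-N8 gains double-bond character, and N2 and N7 leave as dinitrogen, `N#N`.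

B: Where does C3 end up?

A: On N8. The drawn product, `CC(=O)OC[C@@H:3]([N:8]=[C:9]=O)C(C)C`, has C3 joined to N8, and C9 sits between N8 and the oxygen.

B: What did the forecaster make of the barrier from all that?

A: The forecaster reasoned that a secondary and branched migrating carbon should move readily. It reasoned that the ester group should withdraw mildly through its oxygen and slightly counteract this. The forecaster concluded that the barrier should be no unusually low one.

B: And the look of the saddle point?

A: The forecaster judged that loss of dinitrogen should be the main event and that the migration should trail it. It expected N8-N2 to be considerably stretched and C3-C9 to be moderately elongated. The forecaster reasoned that the leaving bond should have gone a good part of its way and that the migrating bond should have gone a smaller part. The forecaster concluded that the transition state should sit roughly midway along the path and be central.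

B: Now the calculation. Where do the two breaking bonds start?

A: The optimised structure has C3-C9 measuring 1.52 Å at the reactant end of the path and N8-N2 measuring 1.24 Å.

B: And C3-C9 at the top of the path?

A: The calculation locates C3-C9 measuring 1.60 Å at the transition state. The forecast of 1.85 Å for C3-C9 was 0.25 Å too long.

B: What about N8-N2 in that structure?

A: The same geometry holds N8-N2 measuring 1.80 Å. The forecast of 1.70 Å for N8-N2 was 0.10 Å too short, which counts as a hit.

B: And the bond that forms, C3-N8?

A: The computed structure has C3-N8 measuring 2.19 Å, and then C3-N8 measuring 1.45 Å at the product end of the path.

B: How high is the climb to that point?

A: Barriers are counted from the minimum at the reactant end of the path; unless something else is named they are given in electronic energy, in the gas phase, at ωB97M-V/def2-TZVP//B3LYP-D3(BJ)/def2-SVP. For this molecule the calculation arrives at a barrier of 25.9 kcal/mol in electronic energy above the minimum at the reactant end of the path at ωB97M-V/def2-TZVP//B3LYP-D3(BJ)/def2-SVP in the gas phase. The blind forecast of 27.0 kcal/mol for the barrier in electronic energy above the minimum at the reactant end of the path at ωB97M-V/def2-TZVP//B3LYP-D3(BJ)/def2-SVP in the gas phase was 1.1 kcal/mol too high, which counts as a hit.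

B: What lies past the top?

A: Next comes a reaction energy in electronic energy between the minima at the two ends of the path at ωB97M-V/def2-TZVP//B3LYP-D3(BJ)/def2-SVP in the gas phase that comes to -57.2 kcal/mol. The path runs in one stage.

B: How far has each bond come at the transition state?

A: The bond orders are of Wiberg's kind, in the IAO basis and the charges are IAO charges, at B3LYP-D3(BJ)/def2-SVP. N8-N2 stands at 67% of its change in bond order at the transition state. Beside it, C3-C9 stands at 20% of its change in bond order, and C3-N8 stands at 15% of its change in bond order.

B: What are the bond orders behind those shares?

A: The structure carries an N8-N2 bond order of 0.48, a C3-C9 bond order of 0.76 and a C3-N8 bond order of 0.16.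

B: And the two bonds that are neither made nor lost?

A: Those stand at a C9-N8 bond order of 1.45 and an N2-N7 bond order of 2.87.

B: What happens to the charge on the departing nitrogen?

A: The calculation has N2 with a charge of 0.36 e at the reactant end of the path and N2 with a charge of 0.14 e at the transition state.

B: What is the sequence along the path?

A: Along the path N8-N2 changes before C3-N8, and along the path N8-N2 changes before C3-C9.

B: Where does the whole structure stand, then?

A: On average the three forming and breaking bonds stand at 34% of their change in bond order at the transition state, with a synchronicity of 0.52 at the transition state. The blind forecast that the transition state would be central does not hold: the saddle point is early.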